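I start where the forecaster started. The forecaster thought of a single ring closure between a three-atom unit and an alkene. I write the reaction down as drawn: `[CH:9]#[N+:5][NH-:4].O=C1C=CC(=O)N1C[CH:2]=[CH2:6]>>O=C1C=CC(=O)N1C[C@H:2]1[NH:4][N:5]=[CH:9][CH2:6]1`. To fix the names, partner A is `[CH:9]#[N+:5][NH-:4]`, which bears N4, N5 and C9, and partner B is `[CH2:6]=[CH:2]CN1C(=O)C=CC1=O`, which bears C2 and C6. C9-C6 forms. N4-C2 forms. With N5 in between, the reacting atoms close a ring of five atoms.

Now the forecaster's reasoning, kept short. The forecaster reasoned that the carbon end of partner A would seek the unsubstituted alkene carbon. It reasoned that the nitrogen end would then be left with the internal carbon. The carbon-carbon contact was therefore expected to be the tighter of the two, and the nitrogen-carbon contact was expected to be the longer one. The forecaster judged partner A to be a reactive species that should cost little to bend. The forecaster assumed that the imide ring would sit too remote to affect the allyl double bond. The forecaster concluded that the climb should be a gentle one. The forecaster argued that two sigma bonds made at the cost of two pi bonds should release much energy, so the saddle point was expected to come early with both new bonds still long.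

That is the forecast. I move on to the calculated geometry. I take the carbon-carbon contact as my opening item. The optimised saddle point has C9-C6 at 2.29 Å at the transition state. On this distance: the forecast of 2.20 Å for C9-C6 came out 0.09 Å too short, which counts as a hit. For reference, the finished ring has C9-C6 at 1.51 Å at the product end of the path.

Next, the nitrogen-carbon contact. Here the saddle point shows N4-C2 at 2.41 Å at the transition state. The forecast of 2.48 Å for N4-C2 came out 0.07 Å too long, which counts as a hit. In the closed ring I find N4-C2 at 1.48 Å at the product end of the path.

Lengths are one measure. I also want bond orders, and I need a convention for them: the charges are IAO charges and the bond orders are of Wiberg's kind, in the IAO basis, at B3LYP-D3(BJ)/def2-SVP. By that measure, C9-C6 has covered 28% of the way to its product bond order at the transition state. Likewise, N4-C2 has covered 24% of the way to its product bond order. Put into one figure, on average the two forming bonds stand at 26% of their change in bond order. As to where the saddle point lies along the path, the blind forecast that the transition state would be early holds: this is an early transition state. I also note that along the path the bonds change in one stage.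

What remains is energy. I set the convention before I quote anything: unless something else is named, an energy here is an enthalpy at M06-2X/def2-TZVP on geometries from B3LYP-D3(BJ)/def2-SVP in the gas phase, and a barrier is counted from the separated molecules. I look at the two ends of the reaction and find a -64.4 kcal/mol reaction energy in enthalpy between the separate, relaxed molecules of the two sides at M06-2X/def2-TZVP//B3LYP-D3(BJ)/def2-SVP in the gas phase.

Then I ask what the partners pay to reach the saddle-point shape. In the calculation, the 11.1 kcal/mol of electronic energy to distort partner A, the 4.7 kcal/mol of electronic energy to distort partner B and the electronic interaction energy of -16.2 kcal/mol between them add up to the barrier of -0.4 kcal/mol in electronic energy above the separated molecules at B3LYP-D3(BJ)/def2-SVP in the gas phase.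

Now the quantity that was asked for. How high is the climb in enthalpy? The computed profile has a barrier of 6.6 kcal/mol in enthalpy above the separated molecules at M06-2X/def2-TZVP//B3LYP-D3(BJ)/def2-SVP in the gas phase. For the height of the climb, the blind forecast of 10.5 kcal/mol for the barrier in enthalpy above the separated molecules at M06-2X/def2-TZVP//B3LYP-D3(BJ)/def2-SVP in the gas phase came out 3.9 kcal/mol too high.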